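`CC(C)C[C:2](=[CH2:7])[CH2:5][O:8][S@:1](C)=O`

C7-S1 has to be made and C5-O8 has to be broken in `CC(C)C[C:2](=[CH2:7])[CH2:5][O:8][S@:1](C)=O>>CC(C)C[C:2]([CH2:7][S@@:1](C)(=O)=[O:8])=[CH2:5]`.

As drawn, from left to right, this step is a [2,3] rearrangement of an allyl sulfinate to an allyl sulfone.

What is the molecule on the left? It is `[CH2:7]=[C:2]([CH2:5][O:8][S@:1](C)=O)CC(C)C`. S1 carries a methyl group, a doubly bonded oxygen and O8, which makes three neighbours. O8 is joined to the methylene carbon C5, and C5 is bonded to C2. C2 bears an isobutyl group and a double bond to the methylene end C7.

What is the molecule on the right? It is `[CH2:5]=[C:2](CC(C)C)[CH2:7][S:1](C)(=O)=[O:8]`. S1 has four neighbours here: the methyl group, two doubly bonded oxygens and C7. The oxygen O8 has no bond to carbon on this side.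

Which other bonds differ between the two drawings? O8-S1 rises to a double bond. C2-C5 rises to a double bond, and C7-C2 drops to a single bond.

What sits at the three carbons of the allyl unit? C5 and C7 are each methylene carbons, and the isobutyl group stands on the middle atom, C2.

What shape do the reacting atoms take on the way across? S1, O8, C5, C2 and C7 form a ring of five atoms at the transition state.

The geometries come from B3LYP-D3(BJ)/def2-SVP and stay the same at both levels; electronic energies in the gas phase are used throughout; reaction energies are differences between the reactant and the product, each at its lowest located minimum.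

This step's reaction energy is -10.3 kcal/mol at M06-2X/def2-TZVP and -12.5 kcal/mol at ωB97M-V/def2-TZVP: a shift of -2.2 kcal/mol.

Among the 97 steps counted for this class, shifts run from -2.4 kcal/mol to -1.8 kcal/mol in eight cases of ten, with a median of -2.1 kcal/mol; among those counted, this step lies inside that span.

For a further step in this class, the class's rule gives that step's reaction energy at ωB97M-V/def2-TZVP as the one at M06-2X/def2-TZVP less 2.1 kcal/mol, give or take 0.3 kcal/mol, that span's farthest reach from its median; it is the shift's spread that the margin measures: how near either level comes to the true value is another matter.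

Worked on this step, -10.3 kcal/mol less 2.1 kcal/mol makes -12.4 kcal/mol; the value computed at ωB97M-V/def2-TZVP is -12.5 kcal/mol; the difference, 0.1 kcal/mol, is inside the margin.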